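In `N[C:9](N[CH2:4][OH:5])=[O:2]>>N[CH:9](N[CH:4]=[O:5])[OH:2]` the bonds to be made are C9-H4 and O2-H5, and the bonds to be broken are C4-H4 and O5-H5. A carbon-hydrogen bond forms, a hydrogen-oxygen bond forms, a carbon-hydrogen bond breaks, a hydrogen-oxygen bond breaks, a carbon-oxygen single bond becomes a double bond and a carbon-oxygen double bond becomes a single bond: this step and the other members of its class, steps that start from one molecule, taken from two public data sets and computed anew, share this pattern of bonds. The sorting looks at the changing bonds and at which of them share an atom, at nothing beyond in the molecule; the members hold up to 10 non-hydrogen atoms. The reactant `N[C:9](=[O:2])N[CH2:4][OH:5]` is a urea with a hydroxymethyl group on one of its nitrogens. C9 is the carbonyl carbon of the urea: it carries O2 through a double bond, an amino group, and the nitrogen that links it to C4. C4 is the methylene carbon of the hydroxymethyl group, bonded to that linking nitrogen, to H4, to a second hydrogen and to the hydroxyl oxygen O5, which bears H5. At the saddle point the reacting atoms form a ring of six atoms: C9, H4, C4, O5, H5 and O2. C4-O5 rises to a double bond and C9-O2 drops to a single bond. The product `N[CH:9]([OH:2])N[CH:4]=[O:5]` has a formyl group on the linking nitrogen, with C4 now bearing O5 as its carbonyl oxygen and one hydrogen, while C9 now carries the former H4 and a hydroxyl group made of O2 and the former H5. Barriers from the minimum at the reactant end of the path, in electronic energy, in the gas phase, on geometries optimised at B3LYP-D3(BJ)/def2-SVP. At M06-2X/def2-TZVP this step's barrier is 74.5 kcal/mol, at ωB97M-V/def2-TZVP 72.8 kcal/mol: a move by -1.7 kcal/mol. In its class, 80 steps computed alike, the same change comes to -0.9 kcal/mol in the median and to between -1.5 kcal/mol and -0.3 kcal/mol in eight of ten: this step lies under the lower end of that span. A next step of this class computed alike: its barrier at M06-2X/def2-TZVP plus the class's median, give or take 0.6 kcal/mol, is what to expect at ωB97M-V/def2-TZVP: it held in eight of ten or more of these steps. This step's own barriers, 74.5 kcal/mol at M06-2X/def2-TZVP and 72.8 kcal/mol at ωB97M-V/def2-TZVP, differ by 1.7 kcal/mol; adding the median gives 73.6 kcal/mol and leaves 0.8 kcal/mol: outside the allowance. This step belongs to the 80 steps counted.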